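`FC(F)(F)O[CH2:3][C:2][Cl:5]`

The chain of the reactant is short. A trifluoromethoxy group, three fluorine atoms on one carbon joined through oxygen, sits on C3. C3 is a methylene carbon with two hydrogens, one of them named H3. Next to it stands C2, which carries the chlorine Cl5 and no hydrogen. As drawn, C2 has only two bonds, one to C3 and one to Cl5. The oxygen therefore sits on the carbon that gives up a hydrogen, and the chlorine on the carbon that takes it up.

The reaction as drawn is `FC(F)(F)O[CH2:3][C:2][Cl:5]>>FC(F)(F)O/[CH:3]=[CH:2]/[Cl:5]`. The step drawn here, read from left to right, is a 1,2-shift of hydrogen in a singlet carbene. Reading the two sides against each other, H3 leaves C3 and ends on C2. The H3-C2 bond forms, the H3-C3 bond breaks, and C3-C2 rises to a double bond. On the right, C3 keeps its oxygen and one hydrogen, while C2 holds Cl5, the former H3 and the double bond to C3. The product is drawn with the trifluoromethoxy group and Cl5 trans across that double bond. Only H3 changes its partner in the drawing.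

Two conventions apply to the numbers along the path. Barriers are counted from the minimum at the reactant end of the path; unless something else is named they are given in electronic energy, in the gas phase, at B3LYP-D3(BJ)/def2-SVP. The bond orders are of Wiberg's kind, in the IAO basis and the charges are IAO charges.

The atom to watch is H3, with its distances to C2 and C3. 1% into the stretch of the path in which the bonds change, the electronic energy at B3LYP-D3(BJ)/def2-SVP in the gas phase stands at 4.3 kcal/mol above the minimum at the reactant end of the path; H3-C2 is 1.93 Å long (bond order 0.07), H3-C3 is 1.12 Å long (0.85). Where does the transition state lie? The transition state comes at 52% of the stretch of the path in which the bonds change. How do the bonds at H3 stand there? 52% into the stretch of the path in which the bonds change, the electronic energy at B3LYP-D3(BJ)/def2-SVP in the gas phase stands at 12.2 kcal/mol above the minimum at the reactant end of the path; H3-C2 is 1.37 Å long (bond order 0.41), H3-C3 is 1.29 Å long (0.49). How high is the barrier up to this point? The calculation gives a 12.2 kcal/mol barrier in electronic energy above the minimum at the reactant end of the path at B3LYP-D3(BJ)/def2-SVP in the gas phase. Beside it stands a 12.2 kcal/mol barrier in electronic energy above the minimum at the reactant end of the path at ωB97M-V/def2-TZVP//B3LYP-D3(BJ)/def2-SVP in the gas phase. How far along is the transition state by bond order? The two forming and breaking bonds have made 43% of their change in bond order at the transition state, on average: by that measure (under 40% early, over 60% late) it is central; where it lies on the way, in per cent of the stretch, is another measure. The path has a single stage.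

The next look goes to H3 and its two neighbours, C2 and C3. 76% into the stretch of the path in which the bonds change, the electronic energy at B3LYP-D3(BJ)/def2-SVP in the gas phase stands at 3.5 kcal/mol above the minimum at the reactant end of the path; H3-C2 is 1.20 Å long (bond order 0.72), H3-C3 is 1.52 Å long (0.19). The point at 76% of that stretch is not the path's end: its energy stands 63.8 kcal/mol above the minimum at the product end of the path. The step comes out with a -60.3 kcal/mol reaction energy in electronic energy between the minima at the two ends of the path at B3LYP-D3(BJ)/def2-SVP in the gas phase.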